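A forecaster working blind on this case saw the structures, the bonds that change, the level and the medium, and it could see no number of the calculation. The step as drawn is `COC(=O)[C@:3]12[C@H]3C[C@H]3[C@H:7]([CH:5]=[N:2]1)[N:1]=[N:9]2>>COC(=O)[C:3]1=[N:2][CH:5]=[CH:7][C@@H]2C[C@@H]21.[N:1]#[N:9]`. As drawn, from left to right, this step is a retro-Diels-Alder loss of dinitrogen from the bicyclic adduct of an azine and an alkene.

The left-hand structure can be read atom by atom. The nitrogen atoms N1 and N9 are joined by a double bond and span C3 and C7. C3 carries the ester group and is bonded to N2, to N9 and to one carbon of the cyclopropane ring. C7 carries one hydrogen and is bonded to N1, to C5 and to the other fused carbon of that ring. On the other bridge between C3 and C7 stand N2 and C5, joined by a double bond. The cyclopropane ring is drawn intact on both sides of the arrow. Two bonds break, C3-N9 and N1-C7, and the two nitrogen atoms leave as dinitrogen, so N9-N1 rises to a triple bond. In the ring that stays behind, C3-N2 rises to a double bond, C7-C5 rises to a double bond and C5-N2 drops to a single bond.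

From these structures the forecaster pictured a single transition state in which both bonds would stretch together. The forecaster argued that C3 would be the better stabilised end, since that quaternary carbon carried the ester group and stood next to the imine nitrogen N2. It expected the developing double bond at C3 to be conjugated with the ester group. It judged that C7 would stabilise less as a tertiary carbon attached to the imine carbon C5. It therefore expected C3-N9 to be stretched a little further than N1-C7, and it thought that the gap should stay small with the azo unit inclined to leave as a whole. On the energy side the forecaster reasoned that the ring still held one carbon-nitrogen double bond rather than two. It inferred that the driving force would be smaller than for a doubly azo-bridged system, and it expected that the barrier should not be tiny. The forecaster concluded that the transition state would sit in the middle of the path.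

Now for the calculated path. The path runs in one stage, with a single imaginary frequency of 484i cm-1 at its saddle point. Its shape is s-trans, with the oxygen of the carbonyl group on C3 on the side of its bond to C3 away from the forming double bond C3-N2.

The height of that saddle point comes next. Unless something else is named, an energy here is a free energy (low modes after Grimme, 1 atm) at ωB97M-V/def2-TZVP on geometries from B3LYP-D3(BJ)/def2-SVP in the gas phase and a barrier is counted from the minimum at the reactant end of the path. The calculation gives this step a barrier of 9.4 kcal/mol at ωB97M-V/def2-TZVP//B3LYP-D3(BJ)/def2-SVP in the gas phase, in free energy (low modes after Grimme, 1 atm), above the minimum at the reactant end of the path. The blind forecast of 21.0 kcal/mol for the barrier in free energy (low modes after Grimme, 1 atm) above the minimum at the reactant end of the path at ωB97M-V/def2-TZVP//B3LYP-D3(BJ)/def2-SVP in the gas phase lies 11.6 kcal/mol over the calculated value. The balance of the whole step is a -53.2 kcal/mol reaction energy at ωB97M-V/def2-TZVP//B3LYP-D3(BJ)/def2-SVP in the gas phase, in free energy (low modes after Grimme, 1 atm), between the minima at the two ends of the path.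

Attention now goes to the two breaking bonds, beginning at the carbon that bears the ester group. The optimised reactant has a C3-N9 distance of 1.52 Å at the reactant end of the path, and the saddle point has a C3-N9 distance of 1.89 Å at the transition state. The forecast of 2.08 Å for C3-N9 is 0.19 Å longer than the calculated value. At the other end of the azo bridge the corresponding pair of structures has an N1-C7 distance of 1.51 Å at the reactant end of the path and an N1-C7 distance of 1.77 Å at the transition state. The forecast of 1.98 Å for N1-C7 is 0.21 Å longer than the calculated value. N1-C7 at the transition state, 1.77 Å, is shorter than C3-N9, 1.89 Å. Of the stretching of the two breaking bonds in the imaginary mode, C3-N9 makes up 48%.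

How far each bond has travelled is a question for the bond orders. By bond order is meant the Wiberg bond order in the IAO basis, by charge the IAO charge, at B3LYP-D3(BJ)/def2-SVP. The breaking bonds stand at a C3-N9 bond order of 0.52 at the transition state and an N1-C7 bond order of 0.62. Among the atoms that stay, the saddle point shows a C3-N2 bond order of 1.26, a C7-C5 bond order of 1.20 and a C5-N2 bond order of 1.61. The departing nitrogen pair has an N9-N1 bond order of 2.33. C3-N9 has made 43% of its change in bond order, and N1-C7 has made 34% of its change in bond order. On average the two breaking bonds stand at 38% of their change in bond order, with a synchronicity of 0.88 at the transition state. The blind forecast that the transition state would be central does not hold: the transition state is early.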